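I look at the groups on the four reacting carbons in `C/[CH:3]=[C:9](\N)[C:7](N)=[C:5](N)N>>C[CH:3]1[C:5](N)(N)[C:7](N)=[C:9]1N`. C3 carries a methyl group and a hydrogen. C9 carries one amino group. C7 carries one amino group as well. C5 carries two amino groups. So three of the four reacting carbons hold nitrogen, and the fourth holds the methyl group. The chain runs C3, C9, C7, C5. It has a double bond at each end, C9-C3 and C7-C5, and a single bond in the middle, C7-C9.

Now I read the product side. The two ends of the chain are joined. C5-C3 forms. C9-C3 drops to a single bond. C7-C5 drops to a single bond. C7-C9 rises to a double bond. One new bond forms and nothing breaks. The product as drawn has a four-membered ring, made of C3, C5, C7 and C9, with the amino groups and the methyl group still on their carbons. At the saddle point the reacting atoms form a ring of four atoms.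

I fix the structures next. The saddle point and the minima on both sides were optimised at B3LYP-D3(BJ)/def2-SVP in gas phase. The other levels are B3LYP/def2-SVP, M06-2X/def2-TZVP and ωB97M-V/def2-TZVP, and each of them is a single point on those geometries. What does each of these levels do to the barrier? How high is the barrier at each one? And what is the reaction energy at each?

I need one convention before any number. Energies are given in electronic energy at B3LYP-D3(BJ)/def2-SVP in the gas phase, unless something else is named, and a barrier is counted from the minimum at the reactant end of the path.

I begin with the dispersion term. At B3LYP-D3(BJ)/def2-SVP, in electronic energy, the D3(BJ) dispersion term moves the barrier, counted from the minimum at the reactant end of the path, by 0.5 kcal/mol, which counts as about the same. I go on to the next level in line. Going from B3LYP-D3(BJ)/def2-SVP to M06-2X/def2-TZVP//B3LYP-D3(BJ)/def2-SVP, in electronic energy in the gas phase, raises the barrier, counted from the minimum at the reactant end of the path, by 2.2 kcal/mol. Then I take the remaining one. Going from B3LYP-D3(BJ)/def2-SVP to ωB97M-V/def2-TZVP//B3LYP-D3(BJ)/def2-SVP, in electronic energy in the gas phase, moves the barrier, counted from the minimum at the reactant end of the path, by 0.9 kcal/mol, which counts as about the same.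

Now the barriers themselves, in the same order. The starting value for this saddle point is a barrier in electronic energy above the minimum at the reactant end of the path at B3LYP-D3(BJ)/def2-SVP in the gas phase that comes to 36.7 kcal/mol. The next entry is a barrier in electronic energy above the minimum at the reactant end of the path at B3LYP/def2-SVP//B3LYP-D3(BJ)/def2-SVP in the gas phase that comes to 37.2 kcal/mol. After that I write down a barrier in electronic energy above the minimum at the reactant end of the path at M06-2X/def2-TZVP//B3LYP-D3(BJ)/def2-SVP in the gas phase that comes to 38.9 kcal/mol. The row closes with a barrier in electronic energy above the minimum at the reactant end of the path at ωB97M-V/def2-TZVP//B3LYP-D3(BJ)/def2-SVP in the gas phase that comes to 37.6 kcal/mol.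

That leaves the two ends of the path, and I keep the same order. The step carries a reaction energy of 13.3 kcal/mol in electronic energy between the minima at the two ends of the path at B3LYP-D3(BJ)/def2-SVP in the gas phase. The next entry is a reaction energy of 13.6 kcal/mol in electronic energy between the minima at the two ends of the path at B3LYP/def2-SVP//B3LYP-D3(BJ)/def2-SVP in the gas phase. After that I note a reaction energy of 10.2 kcal/mol in electronic energy between the minima at the two ends of the path at M06-2X/def2-TZVP//B3LYP-D3(BJ)/def2-SVP in the gas phase. The row closes with a reaction energy of 8.2 kcal/mol in electronic energy between the minima at the two ends of the path at ωB97M-V/def2-TZVP//B3LYP-D3(BJ)/def2-SVP in the gas phase.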